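Let me start with what the forecaster had in front of it: the structures, the bonds that change, the level, the medium and what was asked, and not one number of the calculation. What can you read off those structures yourself? In `[H]/[N:4]=[C:1](/[CH:9]=[CH:8]/C)[N:5](N)N`, C1 carries the nitrogen N4, an alkene arm through C9 and C8 that ends in a methyl group on C8, and N5 with its two amino groups. In the product `C[CH:8]([CH:9]=[C:1]=[NH:4])[N:5](N)N`, N5 is bonded to C8, and C9, C1 and N4 stand in a row of cumulated double bonds. The bond N5-C8 forms, N5-C1 breaks, C9-C8 drops to a single bond and C1-C9 rises to a double bond. So N5 travels from C1 to C8 across C9.

What would you make of that? The forecaster pictured N5 bridging C1 and C8 over the top of C9. It reasoned that such a thermal shift would be electronically poor. It thought the lone pair on N5 and the two amino groups would soften that somewhat. The forecaster concluded that the barrier would still carry that electronic cost. It expected a partial bond from N5 to each carbon at the transition state. It expected the bond to C8 to be the shorter of the two. The forecaster reasoned that a nearly symmetric geometry would make the transition state central.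

Now to the calculation. The saddle point it locates has a single imaginary frequency of 400i cm-1. Where is N5 at that point? Take the new bond first: the path finishes with N5-C8 measuring 1.48 Å at the product end of the path. The optimised saddle point has N5-C8 measuring 1.92 Å at the transition state. The forecast of 2.05 Å for N5-C8 was 0.13 Å too long, which counts as a hit. On the side of the breaking bond, the path opens with N5-C1 measuring 1.41 Å at the reactant end of the path, and the saddle point has N5-C1 measuring 1.56 Å at the transition state. The forecast of 2.15 Å for N5-C1 was 0.59 Å too long. N5-C1 at the transition state, 1.56 Å, is shorter than N5-C8, 1.92 Å. The forecast that the bond to C8 would be the shorter of the two does not hold. Which of the two moves in the imaginary mode? N5-C8 makes up 96% of the stretching of the two forming and breaking bonds in the imaginary mode, and N5-C1 makes up 4% of the stretching of the two forming and breaking bonds in the imaginary mode.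

Lengths are one measure, bond orders are another, and by bond order is meant the Wiberg bond order in the IAO basis, by charge the IAO charge, at B3LYP-D3(BJ)/def2-SVP. The saddle point has an N5-C8 bond order of 0.53 at the transition state and an N5-C1 bond order of 0.81. Around them, the carbon chain and the nitrogen end carry a C9-C8 bond order of 1.25, a C1-C9 bond order of 1.32 and a C1-N4 bond order of 1.73. Put as progress, N5-C8 stands at 55% of its change in bond order, and N5-C1 stands at 26% of its change in bond order. The two forming and breaking bonds have made 41% of their change in bond order on average. The blind forecast that the transition state would be central holds: the transition state is central.

What of the sequence? Along the path N5-C8 changes before N5-C1, and at the transition state, N5-C8 is further along than N5-C1. The saddle point carries a synchronicity of 0.65 at the transition state. As for the route, the path runs in two stages through a single transition state, with no minimum between them. Look at the atoms next. For C8 the calculation has -0.11 e on C8 at the reactant end of the path and 0.03 e on C8 at the transition state. The travelling atom shows -0.04 e on N5 at the reactant end of the path and 0.07 e on N5 at the transition state. The carbon it leaves shows 0.22 e on C1 at the reactant end of the path and 0.20 e on C1 at the transition state.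

That leaves the energy. Unless something else is named, an energy here is an electronic energy at ωB97M-V/def2-TZVP on geometries from B3LYP-D3(BJ)/def2-SVP in the gas phase, and a barrier is counted from the minimum at the reactant end of the path. Comparing the two ends of the path, you get a reaction energy of 11.8 kcal/mol in electronic energy between the minima at the two ends of the path at ωB97M-V/def2-TZVP//B3LYP-D3(BJ)/def2-SVP in the gas phase. And how high is the climb? The calculation gives a 53.2 kcal/mol barrier in electronic energy above the minimum at the reactant end of the path at ωB97M-V/def2-TZVP//B3LYP-D3(BJ)/def2-SVP in the gas phase. The blind forecast of 41.0 kcal/mol for the barrier in electronic energy above the minimum at the reactant end of the path at ωB97M-V/def2-TZVP//B3LYP-D3(BJ)/def2-SVP in the gas phase was 12.2 kcal/mol too low.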